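The bond to be made in `c1ccc(C/[CH:1]=[CH:6]/[CH2:2][B:7]2OCCO2)cc1>>c1ccc(C[C@@H:1]([CH:6]=[CH2:2])[B:7]2OCCO2)cc1` is B7-C1, and the bond to be broken is B7-C2. The step drawn here, read from left to right, is a 1,3-borotropic shift of an allylboron compound.

What is the starting molecule? The reactant `[CH:6](=[CH:1]\Cc1ccccc1)/[CH2:2][B:7]1OCCO1` has an open chain of three reacting carbons, C1, C6 and C2, with a boron atom at one end of the chain and a benzyl group at the other. C2 is a methylene carbon, bonded to C6 and B7. C6 bears one hydrogen. C1 bears one hydrogen and the benzyl group, whose methylene carbon links C1 to an unsubstituted phenyl ring. C1 and C6 share the double bond, which is drawn trans, with the benzyl group on C1 opposite C2 on C6.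

What does the boron atom carry? B7 has three bonds: one to C2 and one to each of two oxygen atoms. A two-carbon bridge joins these oxygen atoms, so B7 is a member of a saturated five-membered ring of boron, two oxygens and two methylene carbons. No atom in the molecule carries a formal charge.

What happens along the carbon chain? C2-C6 rises to a double bond. C6-C1 drops to a single bond. B7 keeps both of its bonds to oxygen, and the five-membered ring and the phenyl ring stay as drawn.

What is new in the product? In `[CH2:2]=[CH:6][C@H:1](Cc1ccccc1)[B:7]1OCCO1`, an isomer of the reactant, C1 bears boron beside its hydrogen and the benzyl group. This makes C1 a stereocentre, drawn as one enantiomer. C6 and C2 now form a vinyl group on C1, and C2 is its terminal methylene end.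

Both barriers count from the reactant at its lowest located minimum, at B3LYP-D3(BJ)/def2-SVP, with geometries and harmonic frequencies of that level, as an ideal gas at 298.15 K and 1 atm; in this class one molecule passes through the saddle point. A Gibbs free energy of activation adds to the electronic barrier the changes in zero-point energy, thermal enthalpy and, times minus the temperature, entropy. 40.5 kcal/mol in electronic energy, 41.7 kcal/mol in free energy: a correction of +1.2 kcal/mol. One molecule keeps its translation and nearly all its rotation: the entropy term alone comes to +2.8 kcal/mol. Four in five of 131 counted reactions of the class show a correction from +1.4 kcal/mol to +4.1 kcal/mol, median +2.8 kcal/mol; here it lies under that range. For a further reaction of the class: its electronic barrier plus 2.8 kcal/mol, margin 1.4 kcal/mol: enough in at least four of five counted reactions. Here: 40.5 kcal/mol plus 2.8 kcal/mol makes 43.3 kcal/mol, against 41.7 kcal/mol computed: 1.6 kcal/mol apart, outside the margin.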